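Let us put the reaction on the board as drawn: `N#CC[N:2]=[N+:4]=[N-:3].C/[CH:8]=[CH:5]/C#N>>C[C@H:8]1[N:3]=[N:4][N:2](CC#N)[C@@H:5]1C#N`. Of the three nitrogen atoms of the azide group and the two carbon atoms of the alkene, whose charge changes most on the way to the transition state?

We have an azide bearing a cyanomethyl group and an alkene bearing a methyl group and a cyano group. Two bonds form, N2-C5 and N3-C8, and a ring of five atoms closes. To fix names, partner A is `N#CC[N:2]=[N+:4]=[N-:3]`, which bears N2, N3 and N4, and partner B is `C/[CH:8]=[CH:5]/C#N`, which bears C5 and C8. In the calculation the reactant end of the path is one complex in which the two partners lie side by side.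

Reactant end of the path, transition state, product end: in that order, the labelled atoms' IAO charges, at B3LYP-D3(BJ)/def2-SVP, in e: N2 -0.27, -0.19, -0.11; N4 0.34, 0.18, -0.01; N3 -0.20, -0.15, -0.17; C5 -0.21, -0.16, -0.07; C8 -0.05, -0.09, -0.02. The central nitrogen of the azide group, drawn with the formal positive charge between its two nitrogen neighbours, is N4, and among the labelled atoms N4 has become more negative by 0.16 e on the way to the transition state, more than any other. Of the whole shift in charge on the labelled atoms about half lies before the transition state.

Bond by bond, the Wiberg order (IAO basis, at B3LYP-D3(BJ)/def2-SVP) at the reactant end of the path, the transition state, the product end: N2-C5 0.00, 0.32, 0.96; N3-C8 0.01, 0.42, 0.98; N2-N4 1.55, 1.42, 1.12; C5-C8 1.82, 1.42, 0.95; N4-N3 2.29, 2.07, 1.84. A synchronicity of 1 would mean that the bonds that form or break (N2-C5 and N3-C8) have all gone through the same share of their change in bond order at the transition state; it is 0.87, and the bonds that only change their order are not counted in it. The azide group of partner A and the alkene carbons of partner B both have to change shape on the way to the ring, and to reach its shape at the transition state partner A needs 25.4 kcal/mol of electronic energy and partner B 9.0 kcal/mol at B3LYP-D3(BJ)/def2-SVP in the gas phase: the larger part of the distortion is partner A's. Beside that cost of the azide and the alkene we write an electronic interaction energy of -20.3 kcal/mol between the two distorted partners at the transition state at B3LYP-D3(BJ)/def2-SVP in the gas phase. N4 joins neither new bond; in the drawing it stays between N2 and N3, in the azide group and in the ring alike. Reactant end of the path, transition state, product end: in that order, the sum of the Wiberg orders of the changing bonds that end at one atom: N4 (N2-N4 and N4-N3): 3.84, 3.49, 2.96, the transition state's neither the lowest nor the highest of the three by as much as 0.10.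

For the closing of the ring at N2-C5 and N3-C8 the calculation gives a barrier in electronic energy above the separated molecules at ωB97M-V/def2-TZVP//B3LYP-D3(BJ)/def2-SVP in the gas phase that comes to 20.3 kcal/mol.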